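Start with the drawing and ask what sits at the reacting atoms: `[BH3-:9][NH3+:4].Cc1cccc(/[CH:5]=[N:2]/C)c1>>[BH2:9][NH2:4].Cc1cccc([CH2:5][NH:2]C)c1`. On the left you have B9 joined to N4, with three hydrogens on each atom, among them H9 on B9 and H4 on N4; boron carries the formal minus charge, nitrogen the formal plus. The step drawn here, read from left to right, is a transfer of two hydrogens from an amine borane to an imine. What takes up those hydrogens? In the imine, C5 is double-bonded to N2. N2 bears a methyl group. C5 bears one hydrogen and a benzene ring, and that six-membered ring has a methyl group meta to C5. Which bonds change? H9 passes from B9 to C5: B9-H9 breaks and H9-C5 forms. H4 passes from N4 to N2: H4-N4 breaks and H4-N2 forms. C5-N2 drops to a single bond. What do you find on the right? N2 is an amine nitrogen carrying its methyl group, the former H4 and C5, and C5 is a methylene carbon between N2 and the ring. B9 and N4 each carry two hydrogens, and neither has a formal charge. Every barrier is taken from the separated molecules; no structure was relaxed in a solvent model: each such model acts on the gas-phase geometries as they are; every barrier here is an electronic energy at B3LYP-D3(BJ)/def2-SVP. This step's barrier stands at 6.8 kcal/mol in the gas phase and at 16.3 kcal/mol in a conductor-like polarizable continuum model of acetonitrile; the shift with the change of medium is +9.5 kcal/mol. Taking the 117 counted steps of the class together, the median of the shifts is +9.4 kcal/mol, and +6.9 kcal/mol to +11.1 kcal/mol is the span of eight in ten; this step belongs to those counted and lies within that span. Should a further step of the class come up, add 9.4 kcal/mol to the value in the gas phase, and the result estimates that step's barrier in the conductor-like model of acetonitrile, the margin being 2.5 kcal/mol (so far does the span reach from its median); no error of a continuum model is in that margin, only the spread of the shift. For the step at hand, 6.8 kcal/mol plus 9.4 kcal/mol gives 16.2 kcal/mol, and the calculation in the conductor-like model of acetonitrile has 16.3 kcal/mol, so that 0.1 kcal/mol lies between the two, inside the margin; had nothing been added, 9.5 kcal/mol would lie between the two. On the same geometries the more reliable ωB97M-V/def2-TZVP gives this step a gas-phase barrier of 13.8 kcal/mol.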